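Let us start with what the forecaster could see and what it could not. It had the two drawn molecules, the product, the bonds that change, and the question. It had no energy, no length and no bond order from the calculation. On the board we write the whole step as `COc1ccc([C:7]#[N+:2][CH2-:8])cc1.C[C:1]#[CH:5]>>COc1ccc([C:7]2=[N:2][CH2:8][CH:5]=[C:1]2C)cc1`. To fix names, partner A is `[CH2-:8][N+:2]#[C:7]c1ccc(OC)cc1`, which bears N2, C7 and C8, and partner B is `[CH:5]#[C:1]C`, which bears C1 and C5.

We read the drawing together. In partner A the carbon C7 bears the methoxy-substituted benzene ring and is tied to N2, and N2 carries the methylene end C8, which is drawn with the negative formal charge. In partner B the carbon C1 bears the methyl group, and C5 is the end of the alkyne with a hydrogen. C7-C1 forms and C8-C5 forms, so a ring closes. The product has a five-membered ring with one nitrogen in it.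

Now the forecast. The forecaster reasoned that both new bonds would be made in the same transition state. It reasoned that the aryl group would steady partner A somewhat, but that this partner would still be a high-lying and nucleophilic species. The forecaster thought that partner B, lacking any activating group, would offer no especially small orbital gap. It expected the barrier to stay low all the same, since it judged partner A to be so reactive. The forecaster argued that such a high-energy partner and a strongly exothermic reaction should put the transition state early, with both forming bonds expected to be long. On the two distances, the forecaster thought that the filled orbital of partner A would weigh most on C8 (probably a mistake, since in such a nitrile ylide it usually weighs most on the nitrile carbon, C7) and the empty orbital of partner B on C5. It therefore expected the C8-C5 contact to be the shorter one. The contact C7-C1 should be somewhat longer, the forecaster reasoned from the same premise, since it would join the supposedly less nucleophilic end of partner A to the methyl-bearing carbon.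

We turn to the calculation, and we take the geometry of the saddle point before any energy. The optimised structure has C7-C1 measuring 2.51 Å at the transition state. For this distance, the forecast of 2.35 Å for C7-C1 came out 0.16 Å too short. Next to it we find C8-C5 measuring 2.40 Å. The forecast of 2.25 Å for C8-C5 came out 0.15 Å too short, which counts as a hit. The vibration that carries the system over the saddle point appears as a single imaginary frequency of 380i cm-1.

How far have the bonds come at that point? A word on terms for the board: by bond order is meant the Wiberg bond order in the IAO basis, by charge the IAO charge, at B3LYP-D3(BJ)/def2-SVP. On that scale, C7-C1 has covered 19% of the way to its product bond order at the transition state, and C8-C5 has covered 22% of the way to its product bond order. Averaging is done for us as well: the two forming bonds have made 21% of their change in bond order on average. On where the saddle point sits along the path, the blind forecast that the transition state would be early holds: the transition state is early.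

What does it cost each partner to reach this geometry? We need a convention here: energies are given in electronic energy at ωB97M-V/def2-TZVP//B3LYP-D3(BJ)/def2-SVP in the gas phase, unless something else is named, and a barrier is counted from the separated molecules. Bending partner A into shape shows up as an electronic distortion energy of partner A of 10.2 kcal/mol at B3LYP-D3(BJ)/def2-SVP in the gas phase. The alkyne contributes an electronic distortion energy of partner B of 7.8 kcal/mol at B3LYP-D3(BJ)/def2-SVP in the gas phase. Against these stands an electronic interaction energy of -10.6 kcal/mol between the two distorted partners at the transition state at B3LYP-D3(BJ)/def2-SVP in the gas phase.

What lies on the far side of the saddle point? Ring closure comes with a -92.6 kcal/mol reaction energy in electronic energy between the separate, relaxed molecules of the two sides at ωB97M-V/def2-TZVP//B3LYP-D3(BJ)/def2-SVP in the gas phase.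

That leaves the height of the barrier itself, which we write at the bottom of the board. Across the functionals that were tried, the barrier in electronic energy above the separated molecules in the gas phase, always with the saddle point and the minima on both sides as optimised at B3LYP-D3(BJ)/def2-SVP, comes to 7.3 kcal/mol at B3LYP-D3(BJ)/def2-SVP, 8.9 kcal/mol at B3LYP-D3(BJ)/def2-TZVP, 9.9 kcal/mol at M06-2X/6-311+G(d,p), 6.5 kcal/mol at PBE0-D3(BJ)/def2-SVP and 10.0 kcal/mol at ωB97M-V/def2-TZVP. Regarding that height, the blind forecast of 10.0 kcal/mol for the barrier in electronic energy above the separated molecules at ωB97M-V/def2-TZVP//B3LYP-D3(BJ)/def2-SVP in the gas phase came out exactly right, which counts as a hit.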